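The same two molecules, the diene `Br[C:3]([CH:4]=[CH2:8])=[CH2:5]` and the aldehyde `Fc1cccc([CH:1]=[O:2])c1`, can join along four paths, each closing a ring of six atoms. C1 and O2 of the aldehyde add to the two diene ends, C5 and C8, and the paths part at the question of which end takes which atom. On the meta paths C5-C1 and C8-O2 form, as drawn in `Br[C:3]([CH:4]=[CH2:8])=[CH2:5].Fc1cccc([CH:1]=[O:2])c1>>Fc1cccc([C@@H:1]2[CH2:5][C:3](Br)=[CH:4][CH2:8][O:2]2)c1`. On the para paths C8-C1 and C5-O2 form, as drawn in `Br[C:3]([CH:4]=[CH2:8])=[CH2:5].Fc1cccc([CH:1]=[O:2])c1>>Fc1cccc([C@@H:1]2[CH2:8][CH:4]=[C:3](Br)[CH2:5][O:2]2)c1`. In the same step C3-C4 rises to a double bond, and C5-C3, C4-C8 and C1-O2 each drop to a single bond. The bromine stays on C3 throughout. In the meta product `Fc1cccc([C@@H:1]2[CH2:5][C:3](Br)=[CH:4][CH2:8][O:2]2)c1` the shortest way round the ring from C3 to C1, the carbon that carries the fluorophenyl ring, takes two bonds. In the para product `Fc1cccc([C@@H:1]2[CH2:8][CH:4]=[C:3](Br)[CH2:5][O:2]2)c1` it takes three. Each connection then comes under two names, exo and endo. The bonds are the same under both names, and the endo products `Fc1cccc([C@H:1]2[CH2:5][C:3](Br)=[CH:4][CH2:8][O:2]2)c1` and `Fc1cccc([C@H:1]2[CH2:8][CH:4]=[C:3](Br)[CH2:5][O:2]2)c1` are drawn as mirror images of their exo partners, but the configuration drawn at C1 is arbitrary, since each path gives both enantiomers. Two things stay open. Which connection, meta or para, comes with the lowest barrier? And how far apart do exo and endo lie within one connection?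

At each transition state the reacting atoms form a ring of six atoms. How long are the two new bonds at these saddle points? The optimised structures begin with C5-C1 at 2.12 Å and C8-O2 at 1.95 Å at the transition state of the exo meta path. Next stands C8-C1 at 2.15 Å and C5-O2 at 1.92 Å at the transition state of the exo para path. The endo name brings C8-C1 at 2.10 Å and C5-O2 at 1.94 Å at the transition state of the endo para path. The remaining structure has C5-C1 at 2.08 Å and C8-O2 at 1.95 Å at the transition state of the endo meta path. By bond order is meant the Wiberg bond order in the IAO basis, by charge the IAO charge, at B3LYP-D3(BJ)/def2-SVP. On the position of these saddle points along the paths, the transition state is central in all four paths.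

How high do the four structures lie? The level is ωB97M-V/def2-TZVP//B3LYP-D3(BJ)/def2-SVP in the gas phase, the energies are given in electronic energy and a barrier is counted from the separated molecules, unless something else is named. The four paths then line up, in rising order of the barrier in electronic energy above the separated molecules at ωB97M-V/def2-TZVP//B3LYP-D3(BJ)/def2-SVP in the gas phase: the endo meta path, 23.6 kcal/mol; the exo meta path, 25.6 kcal/mol, and the endo para path, 26.0 kcal/mol, about the same; the exo para path, 27.8 kcal/mol. Across the series the calculation spans a range of 4.2 kcal/mol between the lowest and the highest value of the barrier in electronic energy above the separated molecules at ωB97M-V/def2-TZVP//B3LYP-D3(BJ)/def2-SVP in the gas phase in the series. Within the meta connection, the barrier in electronic energy above the separated molecules at ωB97M-V/def2-TZVP//B3LYP-D3(BJ)/def2-SVP in the gas phase of the exo meta path lies 2.0 kcal/mol above that of the endo meta path. On that comparison, the endo meta path is favoured over the exo meta path, of the paths computed. Between the two endo paths, the barrier in electronic energy above the separated molecules at ωB97M-V/def2-TZVP//B3LYP-D3(BJ)/def2-SVP in the gas phase of the endo para path lies 2.4 kcal/mol above that of the endo meta path. And the energy of reaction on each path? In rising order of the reaction energy in electronic energy between the separate, relaxed molecules of the two sides at ωB97M-V/def2-TZVP//B3LYP-D3(BJ)/def2-SVP in the gas phase: the endo meta path, -26.0 kcal/mol, and the exo meta path, -26.0 kcal/mol, and the endo para path, -25.7 kcal/mol, and the exo para path, -25.7 kcal/mol, about the same.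

What can be said of the transition states themselves? For the para connection the question is how the two new bonds stand against each other. At the transition state of the exo para path, C5-O2 and C8-C1 are about equally far along, and C8-C1 and C5-O2 are about equally far along at the transition state of the endo para path. How is charge shared between the two diene ends at each saddle point? The structures begin with -0.30 e on C5 at the transition state of the exo meta path and -0.11 e on C8. Next come -0.29 e on C8 at the transition state of the exo para path and -0.12 e on C5. The endo name brings -0.28 e on C8 at the transition state of the endo para path and -0.12 e on C5. The remaining structure has -0.30 e on C5 at the transition state of the endo meta path and -0.12 e on C8. The aldehyde atoms in that structure carry 0.16 e on C1 and -0.43 e on O2. A second reading of the barriers of the meta connection gives a barrier of 18.3 kcal/mol in electronic energy above the separated molecules at B3LYP-D3(BJ)/def2-SVP in the gas phase on the endo meta path. The same reading gives a barrier of 20.4 kcal/mol in electronic energy above the separated molecules at B3LYP-D3(BJ)/def2-SVP in the gas phase on the exo meta path.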